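Trifluoromethyl member: `FC(F)(F)[C:9]#[N+:6][S-:2].CCS(=O)(=O)[C:3]#[N:7]>>CCS(=O)(=O)[c:3]1[s:2][n:6][c:9](C(F)(F)F)[n:7]1`

Hydrogen member: `[CH:9]#[N+:6][S-:2].CCS(=O)(=O)[C:3]#[N:7]>>CCS(=O)(=O)[c:3]1[s:2][n:6][cH:9][n:7]1`

The pair shown is made of two reactions of a single class: from left to right as drawn, a 1,3-dipolar cycloaddition of a nitrile sulfide to a cyano group each time.

One change separates the two drawings: the group on C9, a trifluoromethyl group in the trifluoromethyl member, a hydrogen atom in the hydrogen member. The left-hand side of each member has two separate molecules. One is the nitrile sulfide, a chain of C9, N6 and S2, with a triple bond between C9 and N6, a formal positive charge on N6 and a formal negative charge on S2. The other carries its cyano group, C3 triple-bonded to N7, on the sulfur of an ethylsulfonyl group. The right-hand side has one molecule, with a five-membered ring of S2, N6, C9, N7 and C3, and the formal charges are gone. C9-N7 forms between the carbon of the nitrile sulfide and the cyano nitrogen. S2-C3 forms between the sulfur of the nitrile sulfide and the cyano carbon. The triple bonds between C9 and N6 and between C3 and N7 are gone, and each of those atom pairs stays bonded as a ring bond. The changed group sits directly on C9 on both sides, and C9 is one of the atoms whose bonds change.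

Reactants and products keep their gas-phase structures, and the solvent model is applied to these in a single-point calculation; two reaction energies within 1.0 kcal/mol of each other are too close to call; otherwise the more negative one is named as the lower; what is compared throughout is the electronic reaction energy at B3LYP-D3(BJ)/def2-SVP; both reaction energies are defined alike: the difference between the separate, relaxed molecules of the two sides, with the left-hand side subtracted.

In the gas phase, -67.5 kcal/mol is computed as the reaction energy of the trifluoromethyl member, -64.2 kcal/mol as that of the hydrogen member; the difference comes to 3.3 kcal/mol, and the lower value belongs to the trifluoromethyl member.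

For the reaction energy in a conductor-like polarizable continuum model of toluene the calculation returns -66.8 kcal/mol for the trifluoromethyl member and -61.9 kcal/mol for the hydrogen member; the two differ by 4.9 kcal/mol, with the trifluoromethyl member the lower.

The difference, the hydrogen member's reaction energy less the trifluoromethyl member's, is itself a reaction energy: that of a formal exchange, the hydrogen member's reaction run forwards and the trifluoromethyl member's run backwards.

Between the gas phase and the conductor-like model of toluene the shifts in reaction energy are +0.7 kcal/mol for the trifluoromethyl member, +2.3 kcal/mol for the hydrogen member: the difference goes from +3.3 kcal/mol to +4.9 kcal/mol, a change of 1.6 kcal/mol.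

For 40 pairs from 30 reactions of the class, one reaction energy shifts by 2.3 kcal/mol and a pair's difference by 0.7 kcal/mol (median sizes); in eight pairs out of ten the difference changes by 1.6 kcal/mol at most; ranking is possible in the gas phase for 32 pairs: in the conductor-like model of toluene the ranking comes out the same in 30, opposite in none, too close to call in 2; that count includes this pair.

For one more pair from the class, carry the difference in the gas phase over unchanged; eight times out of ten the difference in the conductor-like model of toluene lies within 1.6 kcal/mol of that; in 30 of the 32 ranked pairs the lower member stays the same; the 0.7 kcal/mol of a difference compares with 2.3 kcal/mol for a reaction energy on its own: at least double; the 1.6 kcal/mol reflects how the differences scatter, not how accurate the continuum model is.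

This pair: a change of 1.6 kcal/mol in the difference, within the 1.6 kcal/mol that covers eight pairs in ten; the trifluoromethyl member stays the lower member, in the gas phase and in the conductor-like model of toluene.

How often such an estimate holds was counted on some computed cases of the class; for further cases it may hold less often.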